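Look at what sits on the reacting carbons in `CO/[CH:5]=[CH:2]/COC/[CH:1]=[CH:3]/[CH:8]=[CH:4]/C>>CO[C@H:5]1[C@@H:4](C)[CH:8]=[CH:3][C@H:1]2COC[C@@H:2]21`. C5 carries a methoxy group and C4 a methyl group. C2 and C1 each carry one end of a three-atom ether chain: carbon, oxygen, carbon. Two bonds form, C4-C5 and C1-C2. C5-C2 drops to a single bond, C3-C1 and C4-C8 drop to single bonds too, and C8-C3 rises to a double bond. The product is a six-membered carbon ring fused to a five-membered ring that holds the ether oxygen.

The step drawn here, read from left to right, is an intramolecular Diels-Alder reaction. At the saddle point the ring fusion is trans.

The forecaster reasoned that the short tether would hold the two reacting parts close. It reasoned that the methoxy group on C5 and the methyl group on C4 would leave neither partner activated toward the other. That mismatch should put the barrier above that of a matched pair. The forecaster expected the trans arrangement to stretch the tether and add to the barrier. Trading two pi bonds for two sigma bonds should release energy. The forecaster expected the trans fused product to take some of that back. The methoxy and methyl groups on neighbouring carbons should take back a little more.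

To put figures on all this, unless something else is named, an energy here is an electronic energy at ωB97M-V/def2-TZVP on geometries from B3LYP-D3(BJ)/def2-SVP in the gas phase and a barrier is counted from the reactant at its lowest located minimum. The calculation gives a barrier of 33.9 kcal/mol above the reactant at its lowest located minimum, in electronic energy at ωB97M-V/def2-TZVP//B3LYP-D3(BJ)/def2-SVP in the gas phase. The blind forecast of 26.0 kcal/mol for the barrier in electronic energy above the reactant at its lowest located minimum at ωB97M-V/def2-TZVP//B3LYP-D3(BJ)/def2-SVP in the gas phase lies 7.9 kcal/mol under the calculated value.

Zero-point energy is next, with a barrier of 34.3 kcal/mol above the reactant at its lowest located minimum, in electronic energy with zero-point energy at ωB97M-V/def2-TZVP//B3LYP-D3(BJ)/def2-SVP in the gas phase. Enthalpy comes after it, with a barrier of 33.1 kcal/mol above the reactant at its lowest located minimum, in enthalpy at ωB97M-V/def2-TZVP//B3LYP-D3(BJ)/def2-SVP in the gas phase. Free energy then shows a barrier of 37.6 kcal/mol above the reactant at its lowest located minimum, in free energy (harmonic, 1 atm) at ωB97M-V/def2-TZVP//B3LYP-D3(BJ)/def2-SVP in the gas phase. Changing the standard state gives a barrier of 37.6 kcal/mol above the reactant at its lowest located minimum, in free energy (harmonic, 1 M) at ωB97M-V/def2-TZVP//B3LYP-D3(BJ)/def2-SVP in the gas phase.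

The treatment of low modes after Grimme gives each vibration an entropy between that of a harmonic oscillator and that of a free rotor, closer to the rotor the softer the vibration, and it leaves zero-point energy and enthalpy harmonic. That treatment brings a barrier of 36.4 kcal/mol above the reactant at its lowest located minimum, in free energy (low modes after Grimme, 1 atm) at ωB97M-V/def2-TZVP//B3LYP-D3(BJ)/def2-SVP in the gas phase. With the other standard state it gives a barrier of 36.4 kcal/mol above the reactant at its lowest located minimum, in free energy (low modes after Grimme, 1 M) at ωB97M-V/def2-TZVP//B3LYP-D3(BJ)/def2-SVP in the gas phase.

One more starting point remains, the end of the path itself. From there the climb comes out as a barrier of 29.6 kcal/mol above the minimum at the reactant end of the path, in electronic energy at ωB97M-V/def2-TZVP//B3LYP-D3(BJ)/def2-SVP in the gas phase.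

Now to where the step leads. The path delivers a -29.0 kcal/mol reaction energy between the minima at the two ends of the path, in electronic energy at ωB97M-V/def2-TZVP//B3LYP-D3(BJ)/def2-SVP in the gas phase. Another level gives a -23.2 kcal/mol reaction energy between the minima at the two ends of the path, in electronic energy at B3LYP-D3(BJ)/def2-SVP in the gas phase. The step also shows a -30.7 kcal/mol reaction energy between the reactant and the product, each at its lowest located minimum, in electronic energy at ωB97M-V/def2-TZVP//B3LYP-D3(BJ)/def2-SVP in the gas phase. The blind forecast of -36.0 kcal/mol for the reaction energy in electronic energy between the reactant and the product, each at its lowest located minimum at ωB97M-V/def2-TZVP//B3LYP-D3(BJ)/def2-SVP in the gas phase lies 5.3 kcal/mol under the calculated value.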